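I start with the chain as drawn, `C[C:5](O)([NH2:8])[CH2:2]C[C:9](O)=[O:6]`. C5 carries a methyl group, a hydroxyl group and the amino nitrogen N8. N8 holds H8. On its fourth side C5 is bonded to the methylene C2. One further methylene separates C2 from C9, the carbon of the acid group. C9 carries a hydroxyl group and the doubly bonded oxygen O6.

Now the products, `[H]/[N:8]=[C:5](/C)O` and `O[C:9]1([OH:6])C[CH2:2]1`. The chain has been cut into two molecules. C5-C2 breaks. That leaves C5 with its methyl group, its hydroxyl group and N8. N8-H8 breaks as well, and C5-N8 rises to a double bond. I commit to that fragment and move on.

The other fragment keeps C2, the middle methylene and C9. C2-C9 forms, so a ring of three carbons closes in the product. H8 lands on the acid oxygen, which means O6-H8 forms. C9-O6 drops to a single bond. C9 now bears two hydroxyl groups.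

I trace the reacting atoms in a loop: C5, C2, C9, O6, H8, N8 and back to C5. At the saddle point they make a ring of six atoms.

The geometries come next. The saddle point and the minima on both sides were optimised at B3LYP-D3(BJ)/def2-SVP. Every other level is a single point on those structures.

What is open? How high is the barrier at each of the levels? How many kilocalories lie between one level and another? What does the dispersion term contribute? What does the step cost from end to end?

I need a convention before any energy: what follows is electronic energy at B3LYP-D3(BJ)/def2-SVP in the gas phase wherever nothing else is named, with each barrier counted from the minimum at the reactant end of the path.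

Barriers come before anything else. In the calculation, on the geometries optimised at B3LYP-D3(BJ)/def2-SVP, the saddle point's and those of the minima on both sides, the barrier in electronic energy above the minimum at the reactant end of the path in the gas phase comes to 74.5 kcal/mol at B3LYP-D3(BJ)/def2-SVP, 74.3 kcal/mol at B3LYP/def2-SVP, 78.9 kcal/mol at M06-2X/def2-TZVP and 80.3 kcal/mol at ωB97M-V/def2-TZVP.

The energy from end to end gets its own paragraph. At the geometry's own level the step has a reaction energy in electronic energy between the minima at the two ends of the path at B3LYP-D3(BJ)/def2-SVP in the gas phase that comes to 36.8 kcal/mol. With the dispersion term left off I find a reaction energy in electronic energy between the minima at the two ends of the path at B3LYP/def2-SVP//B3LYP-D3(BJ)/def2-SVP in the gas phase that comes to 34.7 kcal/mol. The next level yields a reaction energy in electronic energy between the minima at the two ends of the path at M06-2X/def2-TZVP//B3LYP-D3(BJ)/def2-SVP in the gas phase that comes to 35.5 kcal/mol. The remaining level brings a reaction energy in electronic energy between the minima at the two ends of the path at ωB97M-V/def2-TZVP//B3LYP-D3(BJ)/def2-SVP in the gas phase that comes to 38.4 kcal/mol.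

Now the shifts against the geometry's own level, in the same order. For the dispersion term, at B3LYP-D3(BJ)/def2-SVP, in electronic energy, the D3(BJ) dispersion term moves the barrier, counted from the minimum at the reactant end of the path, by 0.2 kcal/mol, which counts as about the same. Next, in electronic energy in the gas phase, the change from B3LYP-D3(BJ)/def2-SVP to M06-2X/def2-TZVP//B3LYP-D3(BJ)/def2-SVP raises the barrier, counted from the minimum at the reactant end of the path, by 4.5 kcal/mol. Finally, in electronic energy in the gas phase, the change from B3LYP-D3(BJ)/def2-SVP to ωB97M-V/def2-TZVP//B3LYP-D3(BJ)/def2-SVP raises the barrier, counted from the minimum at the reactant end of the path, by 5.8 kcal/mol.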